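Before any number is trusted, what do the drawn structures say? In `Fc1ccccc1[C:1]#[N+:2][O-:8]` the carbon C1 carries a phenyl ring with a fluorine next to the point of attachment. C1 is triply bonded to N2, which bears a formal positive charge, and N2 is bonded to O8, which bears a formal negative charge. In `CS[CH:3]=[CH2:4]` the carbon C3 carries a methylthio group, while C4 is a plain methylene end. The product `CS[C@@H:3]1[C:1](c2ccccc2F)=[N:2][O:8][CH2:4]1` is a ring of five atoms as drawn, in which the sulfur-bearing carbon sits next to the aryl-bearing carbon.

Which bonds have to change to get there? C1-C3 forms and O8-C4 forms, two new bonds in the same step. C1-N2 drops to a double bond, and C3-C4 drops to a single bond. At the saddle point the reacting atoms form a ring of five atoms. The saddle point and the minima on both sides were optimised at B3LYP-D3(BJ)/def2-SVP in the gas phase; each other level enters as a single point on those structures.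

A sceptic asks what a barrier means before hearing one. The convention is this: barriers are counted from the separated molecules; unless something else is named they are given in electronic energy, in the gas phase, at B3LYP-D3(BJ)/def2-SVP.

What is open? How much does the height of this one saddle point depend on the level that evaluates it? Which way does each change of level push the number, and by how much?

The changes come ahead of the heights. Take the M06-2X pair, beginning with its 6-31G(d) member: in electronic energy in the gas phase, the change from B3LYP-D3(BJ)/def2-SVP to M06-2X/6-31G(d)//B3LYP-D3(BJ)/def2-SVP raises the barrier, counted from the separated molecules, by 4.1 kcal/mol. What happens with the other basis set of that pair? There, in electronic energy in the gas phase, the change from B3LYP-D3(BJ)/def2-SVP to M06-2X/6-311+G(d,p)//B3LYP-D3(BJ)/def2-SVP raises the barrier, counted from the separated molecules, by 5.7 kcal/mol. And the remaining level? Here, in electronic energy in the gas phase, the change from B3LYP-D3(BJ)/def2-SVP to ωB97M-V/def2-TZVP//B3LYP-D3(BJ)/def2-SVP raises the barrier, counted from the separated molecules, by 5.0 kcal/mol.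

What, then, are the heights themselves? The geometry's own level yields a barrier of 11.6 kcal/mol in electronic energy above the separated molecules at B3LYP-D3(BJ)/def2-SVP in the gas phase. The single points, in the order already used, start with a barrier of 15.8 kcal/mol in electronic energy above the separated molecules at M06-2X/6-31G(d)//B3LYP-D3(BJ)/def2-SVP in the gas phase. Next stands a barrier of 17.3 kcal/mol in electronic energy above the separated molecules at M06-2X/6-311+G(d,p)//B3LYP-D3(BJ)/def2-SVP in the gas phase. The list of heights closes with a barrier of 16.6 kcal/mol in electronic energy above the separated molecules at ωB97M-V/def2-TZVP//B3LYP-D3(BJ)/def2-SVP in the gas phase.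

What does the step release, and how does that number depend on the level? The optimisation level has a reaction energy of -43.0 kcal/mol in electronic energy between the separate, relaxed molecules of the two sides at B3LYP-D3(BJ)/def2-SVP in the gas phase. On the same structures comes a reaction energy of -53.2 kcal/mol in electronic energy between the separate, relaxed molecules of the two sides at M06-2X/6-31G(d)//B3LYP-D3(BJ)/def2-SVP in the gas phase. Then comes a reaction energy of -48.4 kcal/mol in electronic energy between the separate, relaxed molecules of the two sides at M06-2X/6-311+G(d,p)//B3LYP-D3(BJ)/def2-SVP in the gas phase. For the remaining level the calculation finds a reaction energy of -48.5 kcal/mol in electronic energy between the separate, relaxed molecules of the two sides at ωB97M-V/def2-TZVP//B3LYP-D3(BJ)/def2-SVP in the gas phase.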